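Take nothing on trust; start with what is drawn. At the reactant end of the path stands `CCOC(=O)/[CH:1]=[CH:5]/[CH:9]=[CH:2]\[CH:4]=[CH2:8]`, an open chain of six labelled carbons with an ethyl ester group on C1. The chain runs from C1 through C5, C9, C2 and C4 to the methylene end C8, with three double bonds drawn along it. The product is `CCOC(=O)[C@@H:1]1[CH2:8][CH:4]=[CH:2][CH:9]=[CH:5]1`, in which the same six carbons make a six-membered ring.

What has to happen to get from one drawing to the other? C8-C1 forms, and it is the only new bond. C4-C2 rises to a double bond. C9-C5 rises to a double bond as well. C8-C4 drops to a single bond, C2-C9 drops to a single bond, and C5-C1 drops to a single bond. Six bonds change, and the drawings say nothing about how.

So the open questions are these. Does the chain close in a single passage, or does it rest somewhere on the way? Where on the path does the transition state lie, and how long is C8-C1 there? How high is the barrier?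

On the first question, the path runs in one stage. In the transition state, the ester carbonyl group is s-cis to the reacting C5-C1 double bond.

Before any figure is quoted, two conventions have to be fixed. One concerns the bonds: by bond order is meant the Wiberg bond order in the IAO basis. The other concerns the energies: energies are given in electronic energy at B3LYP-D3(BJ)/def2-SVP in the gas phase, unless something else is named, and a barrier is counted from the minimum at the reactant end of the path.

Now to the top of the path. What there is to look at is the gap between the two chain ends, C8 and C1, and how much of a bond already spans it. In the calculation, 44% into the stretch of the path in which the bonds change, the electronic energy at B3LYP-D3(BJ)/def2-SVP in the gas phase stands at 19.1 kcal/mol above the minimum at the reactant end of the path; C8-C1 is 2.26 Å long (bond order 0.40). Is that position early or late as bond changes go? Here judged by how far the bond changes have come, the transition state is early.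

How much weight can the height of this point bear? The path's own answer is a barrier in electronic energy above the minimum at the reactant end of the path at B3LYP-D3(BJ)/def2-SVP in the gas phase that comes to 19.1 kcal/mol. A second level, applied to the same geometries, yields a barrier in electronic energy above the minimum at the reactant end of the path at ωB97M-V/def2-TZVP//B3LYP-D3(BJ)/def2-SVP in the gas phase that comes to 21.9 kcal/mol.

Where does the new bond pass the middle of its own change? According to the computed bond orders, C8-C1 reaches half of its change at 51% of the stretch of the path in which the bonds change.

What remains is the product side of the path. The thing to watch is again the distance between C8 and C1, along with the energy that goes with it. The calculation finds that 72% into the stretch of the path in which the bonds change, the electronic energy at B3LYP-D3(BJ)/def2-SVP in the gas phase stands at 9.4 kcal/mol above the minimum at the reactant end of the path; C8-C1 is 1.95 Å long (bond order 0.79).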